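In the reaction `CN/[N:5]=[NH+:1]\[CH2-:7].C[CH:3](C)C>>CN[NH:5][NH:1][CH2:7][C:3](C)(C)C`, a methylamino group sits on N5, N1 carries one hydrogen and the formal positive charge, and C7 is a methylene end with the formal negative charge. In the other molecule, isobutane, C3 is the tertiary carbon: it bears three methyl groups and one hydrogen, H3. A carbon-carbon bond forms, a hydrogen-nitrogen bond forms, a carbon-hydrogen bond breaks and a nitrogen-nitrogen double bond becomes a single bond: this step and the other members of its class, steps that start from two molecules, taken from a public data set and computed anew, share this pattern of bonds. Of a structure only the changing bonds, and which of them have an atom in common, decide on membership; 9 non-hydrogen atoms is the largest member's size. The charged molecule is an open chain of five non-hydrogen atoms: the methyl carbon, the amino nitrogen, N5, N1 and C7. N5 is double-bonded to N1 and bears no hydrogen, while C7 carries two hydrogens and is joined to the chain through N1. Isobutane is uncharged, with single bonds throughout. Two bonds form in this step, C3-C7 and N5-H3, and one breaks, C3-H3, which places H3 on nitrogen. N5-N1 drops to a single bond. At the saddle point, C3, H3, N5, N1 and C7 form a ring of five atoms. New in the product are C3-C7 and N5-H3: C3 now bears C7 and its three methyl groups, N5 bears the former H3 and its two nitrogen neighbours, and the two formal charges are gone. Both barriers count from the separated molecules, at B3LYP-D3(BJ)/def2-SVP in the gas phase, with geometries and harmonic frequencies of that level; in this class two molecules meet at the saddle point. No vibration is ever at rest; what all of them keep at absolute zero is the zero-point energy, and its change enters the barrier. With zero-point energy the barrier of this step reads 44.6 kcal/mol, in electronic energy 46.4 kcal/mol: they differ by the correction, -1.8 kcal/mol. -1.1 kcal/mol is the median correction over 36 of the class's steps, and -2.0 kcal/mol to -0.4 kcal/mol holds four in five of them; the step told here lies inside that range. A margin of 0.9 kcal/mol around the electronic barrier less 1.1 kcal/mol took in at least four in five of these steps: keep it for a further step. On this step the rule predicts 45.3 kcal/mol, the calculation finds 44.6 kcal/mol, 0.7 kcal/mol away, inside the margin.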